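What do the two reacting bonds look like at the transition state of this step, and how high is its barrier? The step as drawn is `[c:4]1([O-:9])nncc2c(ncn12)CCC.[Br:3][CH2:2]c1ccc(F)cc1>>c12c(CCC)ncn1[c:4](nnc2)[O:9][CH2:2]c1ccc(cc1)F.[Br-:3]`. In kind, the step is a halide displacement at carbon by an aryloxide.

First the structures. The substrate, `C(Cc1c2n([c:4]([O-:9])nnc2)cn1)C`, is a fused bicycle of a five-membered and a six-membered ring, with a propyl group on the five-membered ring. Its formal negative charge stands on O9, which is bonded to the ring carbon C4. That carbon sits between two ring nitrogens. The fluorobenzyl bromide, `[Br:3][CH2:2]c1ccc(F)cc1`, has a methylene carbon, C2, bonded to Br3 and to a benzene ring that carries fluorine opposite the methylene group. On the product side, O9 is bonded to C2, and bromide stands alone as an anion. Two bonds change as drawn: O9-C2 forms and C2-Br3 breaks. Both of them meet at C2.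

This leaves several open questions. How long are these two bonds at the transition state? How are O9, C2 and Br3 arranged there? What bond order does each bond have? Which partner gives electrons? How large is the barrier?

The saddle point shows an O9-C2 length of 1.95 Å and C2-Br3 at 2.61 Å in the transition state. Beside these stand C2-Br3 at 1.98 Å at the path's start and O9-C2 at 1.44 Å in the path's last minimum. The three reacting atoms O9, C2 and Br3 span an angle O9-C2-Br3 of 165° at the transition state.

Now the bond orders. Here charges and Wiberg bond orders come from GFN2-xTB. The two reacting bonds come out as O9-C2 with a bond order of 0.35 at the saddle point and C2-Br3 with a bond order of 0.40. Another bond to ask about joins O9 to the ring, and here the calculation shows C4-O9 with a bond order of 1.33.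

Which way does electron density go between the partners? The substrate has given up charge at the transition state, and the fluorobenzyl bromide has taken up charge at the saddle point.

The last question concerns the energy. Both geometries and energies stem from OrbMol v2 (a neural network potential). For the numbers on energy, gas-phase free energy (low modes after Grimme, at 298 K and 1 atm) is meant, measured from the complex of the two partners, unless noted. The step has a barrier that comes to 19.3 kcal/mol. The path was traced from one initial conformer. The potential was built to copy ωB97M-V in def2-TZVPD.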